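How close can someone come to the barrier and the transition state of this step with nothing but the structures in hand?

Let us begin with what the forecaster could see, and what it could not. It had the structures, the bonds that change, the level, the medium and the question. It had no number of the calculation, so every length and every energy had to be reasoned out from the drawing. Here is the step as it saw it: `CC(=O)O[C:2](/[CH:1]=[CH:6]/COC[CH:3]=[CH2:8])=[CH2:5]>>CC(=O)O[C:2]1=[CH:1][C@H:6]2COC[C@@H:3]2[CH2:8][CH2:5]1`

As drawn, from left to right, this step is an intramolecular Diels-Alder reaction.

Take a moment to read the reactant along its chain. C5 is double-bonded to C2, C2 is joined to C1, and C1 is double-bonded to C6. Those four carbons are the diene, and C2 carries the ester group through its oxygen. From C6 a tether runs through a methylene carbon, an oxygen and a second methylene carbon to C3. C3 is double-bonded to C8, the end of the chain, and that pair is the dienophile. Two bonds form, C6-C3 and C5-C8. In the drawing, C1-C2 rises to a double bond, while C6-C1, C2-C5 and C3-C8 each drop to a single bond. The product holds a six-membered carbon ring fused to a five-membered ring that contains the oxygen. The path we are following is the trans one, so the ring fusion at C6-C3 is trans.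

Now follow the forecaster's thinking. It judged the trans path an awkward one for so short a tether. The forecaster argued that the ester group would raise the reactivity of the diene only a little. It reasoned that the vinyl group had nothing to activate it, so the electronic driving force should be small. The barrier, it expected, would be set mostly by the cyclic arrangement and the lost flexibility of the tether, and from this it committed to one figure.

For the lengths, the forecaster reasoned that the tether should hold C6 and C3 close, so C6-C3 should be the shorter new bond. It expected C5-C8, between the two free ends, to stay the longer one. The forecaster pictured both distances as above a full single bond yet inside van der Waals contact. It expected the diene to be partly flattened toward the product. The forecaster concluded that the transition state would sit at a central position along the path.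

With that reasoning on the table, we can open the calculation. Throughout, unless the sentence names something else, read every energy as free energy (harmonic, 1 M) at ωB97M-V/def2-TZVP on geometries from B3LYP-D3(BJ)/def2-SVP in the gas phase and every barrier as measured from the reactant at its lowest located minimum. In the same way, charges are IAO charges and bond orders are Wiberg bond orders in the IAO basis, at B3LYP-D3(BJ)/def2-SVP.

The saddle point of this step has a single imaginary frequency of 460i cm-1. Along the path the bonds change in one stage. For the climb to that saddle point, the calculation gives a barrier that comes to 28.0 kcal/mol above the reactant at its lowest located minimum, in free energy (harmonic, 1 M) at ωB97M-V/def2-TZVP//B3LYP-D3(BJ)/def2-SVP in the gas phase. The blind forecast of 28.0 kcal/mol for the barrier in free energy (harmonic, 1 M) above the reactant at its lowest located minimum at ωB97M-V/def2-TZVP//B3LYP-D3(BJ)/def2-SVP in the gas phase proved exactly right, which counts as a hit. For the whole step there is a reaction energy of -31.5 kcal/mol between the reactant and the product, each at its lowest located minimum, in free energy (harmonic, 1 M) at ωB97M-V/def2-TZVP//B3LYP-D3(BJ)/def2-SVP in the gas phase.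

Next, the two new bonds at the saddle point. The optimised structure has a C6-C3 distance of 2.18 Å at the transition state. The forecast of 2.15 Å for C6-C3 proved 0.03 Å too short, which counts as a hit. The other new bond shows a C5-C8 distance of 2.31 Å. The forecast of 2.35 Å for C5-C8 proved 0.04 Å too long, which counts as a hit. For scale, the finished bonds show a C6-C3 distance of 1.53 Å at the product end of the path and a C5-C8 distance of 1.54 Å. In the motion across the saddle point, of the stretching of the two forming bonds in the imaginary mode, C6-C3 makes up 42%.

Lengths are one measure, and bond orders are another. The bond order of C6-C3 at the transition state, 0.34, and that of C5-C8, 0.35, are about the same. The old chain from C5 to C6 carries C2-C5 with a bond order of 1.50 at the transition state, C1-C2 with a bond order of 1.33 and C6-C1 with a bond order of 1.48. The vinyl end has C3-C8 with a bond order of 1.53.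

How far along has each new bond come? C6-C3 has covered 35% of the way to its product bond order, and C5-C8 has covered 35% of the way to its product bond order. C6-C3 and C5-C8 are about equally far along at the transition state, with a synchronicity of 1.00 at the transition state. On average the two forming bonds stand at 35% of their change in bond order at the transition state.

That leaves the place of the saddle point along the path: the blind forecast that the transition state would be central does not hold: the transition state is early.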